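Let us start with a question for you: what was the forecaster's first thought on seeing `c1ccc([C:7]#[N+:4][S-:3])cc1.FC(F)(F)OC[C:9]#[CH:6]>>FC(F)(F)OC[c:9]1[c:7](-c2ccccc2)[n:4][s:3][cH:6]1`? The forecaster pictured a linear dipole adding across a triple bond to close a new ring. The step drawn here, read from left to right, is a 1,3-dipolar cycloaddition of a nitrile sulfide to an alkyne. Partner A is `[S-:3][N+:4]#[C:7]c1ccccc1`, which bears S3, N4 and C7, and partner B is `[CH:6]#[C:9]COC(F)(F)F`, which bears C6 and C9.

Now read the drawing with me. In partner A the chain runs from S3 through N4 to C7, with a formal negative charge on S3 and a formal positive charge on N4, and C7 carries the phenyl ring. In partner B the triple bond joins C9 and C6. C9 carries the methylene group with the trifluoromethoxy group on it, and C6 is the terminal carbon with its hydrogen. Two bonds form, C7-C9 and S3-C6. The product holds a new five-membered ring with sulfur and nitrogen side by side, and the phenyl ring and the side chain both stay on it.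

What did the forecaster make of that? It reasoned that the dipole is high-energy and reactive, so the barrier from the complex should stay moderate. It thought that two new bonds and a new ring should make the step strongly downhill. The forecaster reasoned that sulfur forms longer bonds than carbon, and it expected C7-C9 to stand shorter than S3-C6 at the transition state. The forecaster assumed that both contacts would still be long compared with their final lengths. It concluded that a strongly downhill step with such long contacts should have an early transition state.

Now let the calculation speak. The setting, unless another is named: electronic energy, ωB97M-V/def2-TZVP//B3LYP-D3(BJ)/def2-SVP, the gas phase, with a barrier measured from the complex of the two partners. How high is the climb? The calculation arrives at a barrier that comes to 17.4 kcal/mol above the complex of the two partners, in electronic energy at ωB97M-V/def2-TZVP//B3LYP-D3(BJ)/def2-SVP in the gas phase. The blind forecast of 16.0 kcal/mol for the barrier in electronic energy above the complex of the two partners at ωB97M-V/def2-TZVP//B3LYP-D3(BJ)/def2-SVP in the gas phase turned out 1.4 kcal/mol too low, which counts as a hit. And the step as a whole? Next comes a reaction energy that comes to -79.6 kcal/mol between the minima at the two ends of the path, in electronic energy at ωB97M-V/def2-TZVP//B3LYP-D3(BJ)/def2-SVP in the gas phase.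

Look at the orbitals of the two partners. Partner A has the HOMO of partner A at -5.7 eV at B3LYP-D3(BJ)/def2-SVP and the LUMO of partner A at -1.9 eV at B3LYP-D3(BJ)/def2-SVP. Partner B has the HOMO of partner B at -8.0 eV at B3LYP-D3(BJ)/def2-SVP and the LUMO of partner B at 0.0 eV at B3LYP-D3(BJ)/def2-SVP. Pair them across the two molecules and you get a gap of 5.8 eV from the HOMO of partner A to the LUMO of partner B at B3LYP-D3(BJ)/def2-SVP and a gap of 6.0 eV from the HOMO of partner B to the LUMO of partner A at B3LYP-D3(BJ)/def2-SVP.

Let us go to the saddle point itself. The optimised structure has a single imaginary frequency of 352i cm-1, and the path runs in one stage. Where do the two new bonds stand there? Take the carbon-carbon contact, where you find C7-C9 at 2.37 Å at the transition state. The forecast of 2.25 Å for C7-C9 turned out 0.12 Å too short, which counts as a hit. Now the sulfur-carbon contact, which comes out with S3-C6 at 2.63 Å. The forecast of 2.55 Å for S3-C6 turned out 0.08 Å too short, which counts as a hit. And where do these two contacts arrive? The path closes with C7-C9 at 1.45 Å at the product end of the path and S3-C6 at 1.72 Å.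

What happens to the electrons on the way to the saddle point? The charges are IAO charges and the bond orders are of Wiberg's kind, in the IAO basis, at B3LYP-D3(BJ)/def2-SVP. Follow S3: it starts with -0.10 e on S3 at the reactant end of the path and reaches 0.06 e on S3 at the transition state. Follow C9 as well, with -0.06 e on C9 at the reactant end of the path and then -0.11 e on C9 at the transition state. Between the partners, partner A has given up 0.08 e of charge at the transition state, and partner B has taken up 0.08 e of charge at the transition state.

How much bond is there at this point? The calculation assigns a C7-C9 bond order of 0.21 at the transition state and an S3-C6 bond order of 0.27. The two triple bonds of the drawing stand at a C7-N4 bond order of 2.18 and a C9-C6 bond order of 2.59. What does the imaginary mode stretch? C7-C9 makes up 73% of the stretching of the two forming bonds in the imaginary mode, and S3-C6 makes up 27% of the stretching of the two forming bonds in the imaginary mode. How far along are the new bonds? C7-C9 has covered 17% of the way to its product bond order at the transition state, and S3-C6 has covered 22% of the way to its product bond order. At the transition state, S3-C6 and C7-C9 are about equally far along, and on average the two forming bonds stand at 19% of their change in bond order at the transition state. As for the position of the saddle point on the path, the blind forecast that the transition state would be early holds: the saddle point is early.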